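At the reactant end of the path the molecule is an open chain attached to a benzene ring, and the structure is the place to begin: `N#Cc1ccc(/[N:9]=[CH:3]/[CH:8]=[N+:1]=[N-:4])cc1`. The benzene ring carries a cyano group and, opposite it, N9. Reading along the labels, N9 is doubly bonded to C3, C3 is singly bonded to C8, C8 is doubly bonded to N1, and N1 is doubly bonded to N4. N1 bears the formal positive charge and N4 the formal negative charge. C3 and C8 each hold one hydrogen. N9 and N4 stand at the two ends of this chain and share no bond here.

Now the whole change as drawn: `N#Cc1ccc(/[N:9]=[CH:3]/[CH:8]=[N+:1]=[N-:4])cc1>>N#Cc1ccc(-[n:9]2[cH:3][cH:8][n:1][n:4]2)cc1`. As drawn, from left to right, this step is a ring closure of an alpha-diazoimine to a 1,2,3-triazole.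

A drawing settles which atoms are joined to which, and a careful reader takes nothing further from it. The product holds a new ring of five atoms, three of them nitrogen and two of them carbon. N9-N4 forms, and the chain closes. No bond breaks. Bond orders are Wiberg bond orders in the IAO basis. Three further bonds, C3-C8, N9-C3 and N1-N4, change only in computed order.

What has to be known? How high is the climb from the open chain? Where, in the stretch of the path in which the bonds change, does the transition state stand? Does the path run through one stage or several? And how does the energy of the ring compare with that of the chain?

Energies are needed next, and their convention has to be stated with them: the level is B3LYP-D3(BJ)/def2-SVP in the gas phase and the energies are given in electronic energy, unless something else is named; a barrier is counted from the minimum at the reactant end of the path.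

Take the place of the saddle point to begin with. The transition state comes at 32% of the stretch of the path in which the bonds change. Judged by how far the bond changes have come, the transition state is early. What does the molecule look like there? The gap between the two chain ends is the thing to inspect, and in the calculation at 32% of the stretch of the path in which the bonds change the electronic energy at B3LYP-D3(BJ)/def2-SVP in the gas phase is 7.7 kcal/mol above the minimum at the reactant end of the path, with N9-N4 at 2.25 Å (bond order 0.32).

That point calls for a proper figure for the climb. The calculation puts it at a 7.7 kcal/mol barrier in electronic energy above the minimum at the reactant end of the path at B3LYP-D3(BJ)/def2-SVP in the gas phase, with a 10.0 kcal/mol barrier in electronic energy above the minimum at the reactant end of the path at ωB97M-V/def2-TZVP//B3LYP-D3(BJ)/def2-SVP in the gas phase beside it.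

Is there a second climb anywhere along the way, or an intermediate to stop at? The path has a single stage.

One saddle point still leaves open how the new bond develops across the stretch. At what point has the bond between the chain ends gone halfway? N9-N4 is half changed at 63% of the stretch of the path in which the bonds change.

The same contact is the one to read again, now on the far side of that halfway mark, where the ring of five atoms can be looked at: at 97% of the stretch of the path in which the bonds change the electronic energy at B3LYP-D3(BJ)/def2-SVP in the gas phase is 9.1 kcal/mol below the minimum at the reactant end of the path, with N9-N4 at 1.45 Å (bond order 1.11). The point at 97% of that stretch is not the path's end: its energy stands 7.1 kcal/mol above the minimum at the product end of the path. The step has a -16.2 kcal/mol reaction energy in electronic energy between the minima at the two ends of the path at B3LYP-D3(BJ)/def2-SVP in the gas phase.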